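Which bonds have to be made and broken in `C[C:5]1=[CH:8][CH2:3][N:6]=[N:9][CH2:7]1>>C[C:5]([CH:8]=[CH2:3])=[CH2:7].[N:6]#[N:9]`? C3-N6 and C7-N9 break, and every bond on the product side joins atoms already bonded in the reactant.

The step drawn here, read from left to right, is a retro-Diels-Alder loss of dinitrogen from a 3,6-dihydropyridazine to a diene.

What are the molecules on the two sides? On the left stands `C[C:5]1=[CH:8][CH2:3][N:6]=[N:9][CH2:7]1`, a six-membered ring of C5, C8, C3, N6, N9 and C7, with its two nitrogens adjacent and double-bonded. On the right stand the diene `[CH2:3]=[CH:8][C:5](=[CH2:7])C`, an open chain of C3, C8, C5 and C7, and dinitrogen, `[N:6]#[N:9]`, made of N6 and N9.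

How do the other bonds differ as drawn? C3-C8 rises to a double bond, C5-C7 rises to a double bond, C8-C5 drops to a single bond, and N9-N6 is a triple bond in dinitrogen.

What sits at the reacting atoms? C3 and C7 are each a methylene carbon bound to one nitrogen; C5 bears the methyl group, and C8 one hydrogen.

Reaction energies are differences between the separate, relaxed molecules of the two sides; all energies are electronic energies in the gas phase; both levels are run on one set of geometries, from B3LYP-D3(BJ)/def2-SVP.

This step's reaction energy is -34.8 kcal/mol at B3LYP/def2-SVP and -31.2 kcal/mol at B3LYP-D3(BJ)/def2-SVP, a shift of +3.6 kcal/mol.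

In this class, with 345 steps counted, shifts run from +3.3 kcal/mol to +5.6 kcal/mol in eight cases of ten, with a median of +3.9 kcal/mol; this step, one of those counted, lies inside that span.

For a further step of this class, add 3.9 kcal/mol to the value at B3LYP/def2-SVP, and the result estimates its reaction energy at B3LYP-D3(BJ)/def2-SVP, with a margin of 1.7 kcal/mol (how far the span above reaches from its median); what the margin covers is the shift's spread among the counted steps, not the error of either level.

For this step the rule yields -34.8 kcal/mol plus 3.9 kcal/mol, that is -30.9 kcal/mol, against -31.2 kcal/mol at B3LYP-D3(BJ)/def2-SVP, 0.3 kcal/mol away, inside the margin. On the same geometries the more reliable ωB97M-V/def2-TZVP gives this step a reaction energy of -36.4 kcal/mol.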